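The cyclopropyl member: `Br[C:5]([CH:6]=[CH2:4])=[CH2:3].C1CC1[CH:1]=[O:9]>>Br[C:5]1=[CH:6][CH2:4][O:9][C@@H:1](C2CC2)[CH2:3]1`

The methoxycarbonyl member: `Br[C:5]([CH:6]=[CH2:4])=[CH2:3].COC(=O)[CH:1]=[O:9]>>COC(=O)[C@H:1]1[CH2:3][C:5](Br)=[CH:6][CH2:4][O:9]1`

The two reactions drawn here belong to one class: read from left to right, each is a hetero-Diels-Alder reaction of a diene with a heterodienophile.

The diene is the same in the cyclopropyl member and the methoxycarbonyl member: butadiene with one bromine on an inner carbon. C3 and C4 are its two terminal methylene carbons, C5 is the inner carbon that carries the bromine, and C6 is the other inner carbon. The heterodienophile in both is an aldehyde, with C1 as the carbonyl carbon and O9 as its oxygen. In the cyclopropyl member it is cyclopropanecarbaldehyde; in the methoxycarbonyl member it is the aldehyde of a methyl ester, with the ester carbon bonded straight to C1.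

The drawn change is the same in both. Two bonds form, C3-C1 and C4-O9, and no bond breaks. C1-O9, C3-C5 and C6-C4 each drop to a single bond, and C5-C6 rises to a double bond.

The one changed group sits on C1, an atom that gains a bond: a three-membered carbon ring in one member, the ester group in the other. The ester's own carbonyl is untouched in the drawing.

Each product is a six-membered ring running O9, C1, C3, C5, C6, C4, with bromine still on C5 and C1 drawn as a stereocentre.

No structure is optimised anew in the solvent model: the geometries are the gas-phase ones; two barriers that lie 1.0 kcal/mol or less apart count as too close to call; every barrier below is an electronic energy at B3LYP-D3(BJ)/def2-SVP; the two barriers have one kind of zero: the separated molecules.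

For the cyclopropyl member the barrier in the gas phase is 22.3 kcal/mol, for the methoxycarbonyl member it is 10.9 kcal/mol; the methoxycarbonyl member's is the lower by 11.4 kcal/mol.

The cyclopropyl member's barrier stands at 22.9 kcal/mol and the methoxycarbonyl member's at 11.0 kcal/mol in a conductor-like polarizable continuum model of toluene: the methoxycarbonyl member has the lower one, by 11.9 kcal/mol.

Between the gas phase and the conductor-like model of toluene the two barriers move by +0.6 kcal/mol (the cyclopropyl member) and +0.1 kcal/mol (the methoxycarbonyl member); taken as the methoxycarbonyl member's barrier less the cyclopropyl member's, the gap is -11.4 kcal/mol in the gas phase and -11.9 kcal/mol in the conductor-like model of toluene, a move of 0.5 kcal/mol.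

Among 507 counted pairs that 515 reactions of the class form, by size, the median move is 0.5 kcal/mol for a barrier and 0.3 kcal/mol for a gap, and eight gaps of ten move by 0.7 kcal/mol or less; counted over the 355 pairs whose gap is called in the gas phase: the same order in the conductor-like model of toluene in 337, the other order in none, too close to call in 18; this pair is among those counted.

When a further pair of the class is taken up, the gap in the conductor-like model of toluene is usually found within 0.7 kcal/mol of the gap in the gas phase; against a gap's 0.3 kcal/mol, a barrier's own median move is 0.5 kcal/mol: more, but not twice as much; these numbers leave aside how near the continuum model comes to the truth.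

For this pair the gap's move is 0.5 kcal/mol: within the 0.7 kcal/mol of eight in ten; the methoxycarbonyl member has the lower barrier in the gas phase and in the conductor-like model of toluene alike: the order holds.

How often such an estimate holds was counted on some computed cases of the class; for further cases it may hold less often.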